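How high is the barrier of this step, when I keep seeing several different numbers for it?

Start with the groups on the reacting atoms in `C[C:9]([CH:8]=[CH2:4])=[CH2:6].C[CH:7]=[S:1]>>C[C:9]1=[CH:8][CH2:4][C@@H:7](C)[S:1][CH2:6]1`. C4 and C6 are the methylene ends of the diene. C9, next to C6, carries a methyl group, and C8, next to C4, carries a hydrogen. On the other partner, C7 carries a methyl group and a hydrogen and is double-bonded to S1. Two bonds form, C4-C7 and C6-S1. C8-C9 rises to a double bond, while C4-C8, C9-C6 and C7-S1 each drop to a single bond. The product ring holds six atoms, sulfur among them. As drawn, from left to right, this step is a hetero-Diels-Alder reaction of a diene with a thiocarbonyl compound.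

From the structures alone, the forecaster reasoned that the carbon-sulfur double bond was weak and easily polarized. The forecaster thought that large, soft sulfur should make this partner a willing one, and it expected the climb to be easy. The forecaster reasoned that two pi bonds, one of them that weak one, would give way to two sigma bonds. It expected a strong carbon-carbon bond and a decent carbon-sulfur bond in exchange, and it judged that the step should release a great deal of energy.

Now for numbers: energies are given in electronic energy at ωB97M-V/def2-TZVP//B3LYP-D3(BJ)/def2-SVP in the gas phase, unless something else is named, and a barrier is counted from the separated molecules. On that convention the saddle point stands at a barrier of 11.6 kcal/mol in electronic energy above the separated molecules at ωB97M-V/def2-TZVP//B3LYP-D3(BJ)/def2-SVP in the gas phase. The blind forecast of 9.0 kcal/mol for the barrier in electronic energy above the separated molecules at ωB97M-V/def2-TZVP//B3LYP-D3(BJ)/def2-SVP in the gas phase lies 2.6 kcal/mol under the calculated value.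

Next, the starting point of the count. Move the zero to the reactant end of the path and the same saddle point has a barrier of 12.4 kcal/mol in electronic energy above the complex of the two partners at ωB97M-V/def2-TZVP//B3LYP-D3(BJ)/def2-SVP in the gas phase. The two zeros can also be compared on the level of the geometries. Counted from the complex of the two partners the barrier in electronic energy at B3LYP-D3(BJ)/def2-SVP in the gas phase is 2.1 kcal/mol higher than counted from the separated molecules. Keep basis-set superposition in mind: with a double-zeta basis, partners that sit close use each other's basis functions, so the complex and the saddle point both come out a few kcal/mol too low relative to the separated molecules.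

Now hold the structures still and change the method. Keeping the structures of the saddle point and of the minima on both sides as B3LYP-D3(BJ)/def2-SVP gave them, the barrier in electronic energy above the separated molecules in the gas phase is 5.4 kcal/mol at B3LYP-D3(BJ)/def2-SVP, 13.5 kcal/mol at B3LYP/6-31G(d), 8.0 kcal/mol at B3LYP-D3(BJ)/def2-TZVP, 12.7 kcal/mol at ωB97X-D/def2-TZVP and 11.6 kcal/mol at ωB97M-V/def2-TZVP. In a first comparison, going from B3LYP-D3(BJ)/def2-SVP to B3LYP-D3(BJ)/def2-TZVP//B3LYP-D3(BJ)/def2-SVP, in electronic energy in the gas phase, raises the barrier, counted from the separated molecules, by 2.6 kcal/mol. In a second, going from B3LYP-D3(BJ)/def2-SVP to ωB97X-D/def2-TZVP//B3LYP-D3(BJ)/def2-SVP, in electronic energy in the gas phase, raises the barrier, counted from the separated molecules, by 7.3 kcal/mol. In a third, going from B3LYP-D3(BJ)/def2-SVP to B3LYP/6-31G(d)//B3LYP-D3(BJ)/def2-SVP, in electronic energy in the gas phase, raises the barrier, counted from the separated molecules, by 8.1 kcal/mol.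

The continuum models come next. For the conductor-like model, going from the gas phase to a conductor-like polarizable continuum model of acetonitrile at B3LYP-D3(BJ)/def2-SVP, in electronic energy, moves the barrier, counted from the separated molecules, by 0.1 kcal/mol, which counts as about the same, and going from the gas phase to a conductor-like polarizable continuum model of toluene at B3LYP-D3(BJ)/def2-SVP, in electronic energy, moves the barrier, counted from the separated molecules, by 0.1 kcal/mol, which counts as about the same. For the other model, going from the gas phase to the SMD (solvation model based on density) continuum model of acetonitrile at B3LYP-D3(BJ)/def2-SVP, in electronic energy, moves the barrier, counted from the separated molecules, by 0.1 kcal/mol, which counts as about the same, and going from the gas phase to the SMD (solvation model based on density) continuum model of toluene at B3LYP-D3(BJ)/def2-SVP, in electronic energy, moves the barrier, counted from the separated molecules, by 0.2 kcal/mol, which counts as about the same.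

That leaves where the step leads. The path shows a -39.7 kcal/mol reaction energy in electronic energy between the minima at the two ends of the path at ωB97M-V/def2-TZVP//B3LYP-D3(BJ)/def2-SVP in the gas phase. The same path also carries a -36.9 kcal/mol reaction energy in electronic energy between the minima at the two ends of the path at B3LYP-D3(BJ)/def2-SVP in the gas phase. The two sides show a -43.5 kcal/mol reaction energy in electronic energy between the separate, relaxed molecules of the two sides at ωB97M-V/def2-TZVP//B3LYP-D3(BJ)/def2-SVP in the gas phase. The blind forecast of -40.0 kcal/mol for the reaction energy in electronic energy between the separate, relaxed molecules of the two sides at ωB97M-V/def2-TZVP//B3LYP-D3(BJ)/def2-SVP in the gas phase lies 3.5 kcal/mol over the calculated value.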